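In `CSC1=[CH:9][C@@H:5]2[N:1]=[N:6][C@@:7]1(C)[N:4]=[N:10]2>>CSc1[c:7](C)[n:6][n:1][cH:5][cH:9]1.[N:10]#[N:4]`, the bridgehead C7 of the reactant carries a methyl group and sits next to the ring carbon that bears the methylthio group, and the bridgehead C5 carries a hydrogen and is bonded to C9. Three two-atom bridges link C5 and C7: C9 with the carbon bearing sulfur, N1 with N6, and N4 with N10. Both nitrogen bridges are drawn with nitrogen-nitrogen double bonds. C7-N4 and N10-C5 break, N4 and N10 leave as dinitrogen, and the other six ring atoms remain as the six-membered ring of `CSc1ccnnc1C`. As drawn, from left to right, this step is a retro-Diels-Alder loss of dinitrogen from the bicyclic adduct of an azine and an alkyne.

The forecaster reasoned that producing an aromatic ring and dinitrogen would make the step strongly exothermic, so it expected an early transition state. The forecaster expected a low barrier for this extrusion, and it reasoned that the extra azo bridge would weaken the bicycle further. The forecaster argued that the two breaking bonds would differ. It reasoned that the methyl group on C7 and the neighbouring sulfur lone pair would stabilise electron deficiency or radical character there, probably mistakenly in the case of the sulfur, which sits on the middle carbon of the allyl unit from C7 to C9 and so cannot donate to C7 by resonance. C7-N4 was therefore expected to lengthen ahead of N10-C5. Both bonds should still break in a single concerted event through one transition state, with no intermediate.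

Here the level is B3LYP-D3(BJ)/def2-SVP in the gas phase, energies are told in electronic energy and a barrier is measured from the minimum at the reactant end of the path, save where something else is named. Charges are IAO charges and bond orders are Wiberg bond orders in the IAO basis. Where on the path does the transition state lie? The transition state lies at 13% of the stretch of the path in which the bonds change. The climb to that saddle point comes out as a 2.0 kcal/mol barrier in electronic energy above the minimum at the reactant end of the path at ωB97M-V/def2-TZVP//B3LYP-D3(BJ)/def2-SVP in the gas phase. Beside it stands a 1.0 kcal/mol barrier in electronic energy above the minimum at the reactant end of the path at B3LYP-D3(BJ)/def2-SVP in the gas phase. The blind forecast of 20.0 kcal/mol for the barrier in electronic energy above the minimum at the reactant end of the path at B3LYP-D3(BJ)/def2-SVP in the gas phase lies 19.0 kcal/mol over the calculated value.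

How far have C7-N4 and N10-C5 come at the transition state? The blind forecast that the transition state would be early holds: early or late is judged here by the bond orders: on average the two breaking bonds have come 21% of their way at the transition state (early under 40%, late over 60%), which makes it early; the place on the way, in per cent of the stretch, is a second measure. C7-N4 and N10-C5 are about equally far along at the transition state. Do the two bonds change together or one after the other? The blind forecast that C7-N4 would change before N10-C5 along the path does not hold: along the path N10-C5 and C7-N4 change together. Along the stretch, C7-N4 is half changed at 33% of the stretch of the path in which the bonds change, and N10-C5 is half changed at 33% of that stretch. Now the number of stages. The blind forecast that the path would run in one stage holds: the path has a single stage.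

Taking C7-N4 and N10-C5 again, the point at 25% of the stretch of the path in which the bonds change has an electronic energy at B3LYP-D3(BJ)/def2-SVP in the gas phase of 0.5 kcal/mol below the minimum at the reactant end of the path, with 1.78 Å for C7-N4 (bond order 0.56), 1.79 Å for N10-C5 (0.56). For the bonds to N4 and N10, the point at 100% of that stretch has an energy of -45.7 kcal/mol, with 2.42 Å for C7-N4 (bond order 0.05), 2.47 Å for N10-C5 (0.05). From the point at 100% of that stretch the energy has 17.5 kcal/mol yet to fall to the minimum at the product end of the path. The step has a reaction energy that comes to -63.2 kcal/mol in electronic energy between the minima at the two ends of the path at B3LYP-D3(BJ)/def2-SVP in the gas phase.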